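I begin with the drawing: `COC[NH2+:1][BH3-:3].Clc1cccc([N:2]=[CH2:6])c1>>COC[NH:1][BH2:3].Clc1cccc([NH:2][CH3:6])c1`. I read the groups around the reacting atoms. N1 carries a methoxymethyl group, B3 and two hydrogens, and H1 is one of those hydrogens. N1 is drawn with a formal positive charge. B3 carries three hydrogens, H3 among them, and is drawn with a formal negative charge. On the other molecule, N2 is doubly bonded to C6, a methylene end. N2 also carries a phenyl ring with a chlorine in the meta position. Partner A is `[BH3-:3][NH2+:1]COC`, which bears N1, B3, H1 and H3, and partner B is `[CH2:6]=[N:2]c1cccc(Cl)c1`, which bears N2 and C6. The step drawn here, read from left to right, is a transfer of two hydrogens from an amine borane to an imine.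

Now I list the changes. Two bonds must form, H1-N2 and H3-C6. Two bonds must break, H1-N1 and B3-H3. C6-N2 drops to a single bond. That list is settled, so I move on.

What would one expect from these structures? The forecaster reasoned that the chlorine would pull electron density out of the ring and make N2 a weaker base. It thought that attack of the hydride on C6 should be favoured. The forecaster argued that the methoxymethyl group would polarize the boron-hydrogen bonds and help the hydride leave (probably a mistake, as this group withdraws electrons inductively and should, if anything, make the borane less hydridic). So the forecaster concluded that the hydride transfer should lead. B3-H3 should be stretched well beyond its normal length. H1-N1 should be stretched only modestly, with the proton still largely on N1. The forecaster judged that the reactive imine would lower the cost of the climb.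

Now I go to the saddle point. It carries a single imaginary frequency of 711i cm-1. I want the four distances next. The optimised structure has 1.47 Å for H1-N2 and 1.32 Å for H3-C6 and 1.17 Å for H1-N1 and 1.42 Å for B3-H3 at the transition state. The forecast of 1.12 Å for H1-N1 was 0.05 Å too short, which counts as a hit. For the bond to boron, the forecast of 1.38 Å for B3-H3 was 0.04 Å too short, which counts as a hit.

Distances alone leave me short, so I turn to bond orders. Charges are IAO charges and bond orders are Wiberg bond orders in the IAO basis, at B3LYP-D3(BJ)/def2-SVP. I take the two breaking bonds as a pair. The bond order of H1-N1 at the transition state, 0.58, is larger than that of B3-H3, 0.44. H1-N1 has made 30% of its change in bond order at the transition state, and B3-H3 has made 55% of its change in bond order. On the progress of this pair, the blind forecast that B3-H3 would be further along than H1-N1 at the transition state holds: at the transition state, H1-N1 is less advanced than B3-H3.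

Next I follow H1 between its two nitrogens. H1-N2 has made 28% of its change in bond order at the transition state. Along the path H1-N1 and H1-N2 change together. Then I follow H3 on its way from boron to carbon. H3-C6 has made 53% of its change in bond order at the transition state, and at the transition state, B3-H3 and H3-C6 are about equally far along. I also check the bonds between the heavier atoms in the ring of events, N1 with B3 and C6 with N2. There I find C6-N2 with a bond order of 1.32 at the transition state and B3-N1 with a bond order of 0.92.

Where does that leave the saddle point on the path? On average the four forming and breaking bonds stand at 41% of their change in bond order, and the transition state is central. Along the path the bonds change in one stage.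

Which partner gives electrons? I compare the orbitals. The gap from the HOMO of partner A to the LUMO of partner B at B3LYP-D3(BJ)/def2-SVP, 5.9 eV, is smaller than the gap from the HOMO of partner B to the LUMO of partner A at B3LYP-D3(BJ)/def2-SVP, 7.0 eV. I check the charge as well. Partner A has given up 0.29 e of charge at the transition state, and partner B has taken up 0.29 e of charge at the transition state.

Only now do I ask how high the climb is. Unless something else is named, an energy here is an electronic energy at M06-2X/def2-TZVP on geometries from B3LYP-D3(BJ)/def2-SVP in the gas phase and a barrier is counted from the complex of the two partners. The calculation gives a barrier of 16.1 kcal/mol at M06-2X/def2-TZVP//B3LYP-D3(BJ)/def2-SVP in the gas phase, in electronic energy, above the complex of the two partners. The blind forecast of 19.0 kcal/mol for the barrier in electronic energy above the complex of the two partners at M06-2X/def2-TZVP//B3LYP-D3(BJ)/def2-SVP in the gas phase was 2.9 kcal/mol too high. One question remains, and that is where the step ends. The path closes with a -30.4 kcal/mol reaction energy at M06-2X/def2-TZVP//B3LYP-D3(BJ)/def2-SVP in the gas phase, in electronic energy, between the minima at the two ends of the path.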